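`C=C=[C:5]=[CH2:8].O=[CH:7][NH2:1]`

To make H7-C5 and H1-C8, to break C7-H7 and N1-H1: those are the four bonds to find in `C=C=[C:5]=[CH2:8].O=[CH:7][NH2:1]>>C=C=[CH:5][CH3:8].O=[C:7]=[NH:1]`. The steps classed with this one are steps that start from two molecules, taken from a public data set and computed anew; they share one pattern of bonds with it: two carbon-hydrogen bonds form, a carbon-hydrogen bond breaks, a hydrogen-nitrogen bond breaks, a carbon-nitrogen single bond becomes a double bond and a carbon-carbon double bond becomes a single bond. For the class it counts which bonds change and which of them share an atom, nothing else in the molecules; no member has more than 10 non-hydrogen atoms.

What are the two molecules? One is butatriene, a chain of four carbons joined by three double bonds in a row. C8 is a methylene end of that chain, bearing two hydrogens. Its neighbour C5 bears no hydrogen and has a double bond on each side, one to C8 and one to an unlabelled inner carbon. The other molecule is formamide. Its C7 carries a double-bonded oxygen, the hydrogen H7 and the nitrogen N1, and N1 carries H1 and another hydrogen. Which hydrogen ends up where? H7, on C7 in formamide, forms its new bond to C5, and H1, on N1, forms its new bond to C8. What happens between the heavy atoms? C8-C5 drops to a single bond and N1-C7 rises to a double bond. At the saddle point the reacting atoms form a ring of six atoms: C7, H7, C5, C8, H1 and N1. And what is new in the products? The butatriene has become an allene with a methyl group, C8 now bearing three hydrogens and C5 bearing the former H7. The formamide has become isocyanic acid, with C7 double-bonded to both oxygen and N1, and a single hydrogen on N1.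

The two barriers told here count from the separated molecules; in this class two molecules meet at the saddle point; all at B3LYP-D3(BJ)/def2-SVP, geometries and harmonic frequencies too, as ideal gases at 298.15 K and 1 atm each. Three terms lead from the electronic barrier to the free energy of activation: zero-point energy, thermal enthalpy, and minus the temperature times the entropy, each as a change. The electronic barrier of this step, 42.8 kcal/mol, becomes 49.6 kcal/mol in free energy: the correction amounts to +6.8 kcal/mol. The entropy term alone comes to +11.1 kcal/mol: at the saddle point two molecules move as one unit, and free motion has turned into vibration. +8.4 kcal/mol is the median correction over 51 of the class's steps, and +7.5 kcal/mol to +9.2 kcal/mol holds four in five of them; the step told here lies under that range. With only the electronic barrier of a further step in hand: add 8.4 kcal/mol, keep 0.9 kcal/mol as margin; at least four of five counted steps lay inside. The rule's answer for this step is 51.2 kcal/mol, the calculated barrier 49.6 kcal/mol; they part by 1.6 kcal/mol: outside the margin. B3LYP-D3(BJ)/def2-SVP puts this step's electronic barrier too low: on the same geometries ωB97M-V/def2-TZVP gives 52.2 kcal/mol.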